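On seeing `[O:3]([C:9](C)(C)[CH3:5])[C:7](=[O:1])N(c1nc(-c2nc(ccc2)C)c(-c2ccc3n(c2)ncn3)s1)Cc1ccccc1>>c1c(cccc1)CN(c1nc(-c2cccc(n2)C)c(s1)-c1ccc2ncnn2c1)[C:7]([OH:1])=[O:3].C[C:9](=[CH2:5])C`, the forecaster thought of a thermal, unimolecular process running through a cyclic arrangement of the reacting atoms. The drawing shows a loss of isobutene from a tert-butyl carbamate. The forecaster expected a strongly asynchronous transition state, with the stretching of O3-C9 outrunning the transfer of H5 from C5 to O1. C9 should take on substantial carbocation character, and its three alkyl groups should stabilise it. The carbamate unit was expected to carry growing negative charge, spread over O1 and O3. The transition state should look like a tight ion pair, with a tert-butyl cation handing a proton across to O1.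

The substituents on nitrogen were thought to matter moderately. Nitrogen donation should make O1 more basic than an ordinary ester carbonyl oxygen, and that should help. The forecaster argued that the electron-poor thiazole ring would draw the nitrogen lone pair away; that would weaken the donation but should improve the leaving group. The two effects should partly offset each other. The distant pyridine and triazolopyridine rings should have little effect.

The forecaster reasoned that the charge separation would find no stabilisation in the gas phase, and that the barrier would carry that cost. The forecaster judged that the cyclic arrangement would lose little rotational freedom, because the tert-butyl group should be fairly restricted and the loosened O3-C9 bond should give some entropy back. H5 was expected to lie about evenly between C5 and O1.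

A neural network potential named OrbMol v2 yielded structures and energies. The potential was built to copy ωB97M-V/def2-TZVPD. A small network taught on like steps at the potential's target DFT level adjusted the electronic energies and left the geometries unchanged. For everything below, gas-phase free energy (1 atm, 298 K, Grimme's treatment of low modes) is meant, counted from the reactant-side minimum. The computation yields a 34.3 kcal/mol barrier for this step. The blind guess of 36.0 kcal/mol for the barrier proved 1.7 kcal/mol too high. The step also carries a reaction energy of 11.0 kcal/mol from one end of the path to the other, with the products together as one complex. A single starting conformer lies behind the barrier.

Now the bonds. The bond orders are Wiberg's, from GFN2-xTB. Around C7, the saddle point shows a C7-O1 bond order of 1.34 at the saddle and a C7-O3 bond order of 1.48. At C9, the same structure has a C9-C5 bond order of 1.38. The three bonds that form or break carry an O1-H5 bond order of 0.27, an O3-C9 bond order of 0.14 and a C5-H5 bond order of 0.54.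

The lengths come next. The hydrogen's old bond appears with C5-H5 at 1.09 Å in the path's first minimum and a C5-H5 distance of 1.25 Å at the saddle point. For the bond to the tertiary carbon, the optimised structures give an O3-C9 separation of 1.47 Å at the reactant end of the path and an O3-C9 distance of 2.29 Å at the saddle point. The guess of 2.30 Å for O3-C9 lay 0.01 Å too long. The new bond to hydrogen shows an O1-H5 length of 0.98 Å at the product end and an O1-H5 distance of 1.43 Å at the saddle. The forecast of 1.30 Å for O1-H5 was 0.13 Å too short. Thermal terms come from the potential without the correction.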